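Look at the board, class: the first reaction is `[H]/N=[c:9]1\[c:10](O)[cH:8][nH][n:1]1C>>[H]/N=[C:9]1\[C-:10](O)[C@@H:8]2N[N@@+:1]21C`, and the second reaction is `C=[CH:3]/[C:11](N)=[CH:5]\O>>C=[C:3]1[CH:5](O)[CH:11]1N`. Take your time over both drawings. Each set of labels belongs to its own reaction, and you will read every change off those labels.

Start with the first reaction. What goes in? A five-membered ring of three carbons and two neighbouring nitrogens, with its ring bonds drawn as one delocalised set, neither plain single nor plain double. You can walk round it: N1 carries a methyl group, C9 carries an imino group whose nitrogen holds one hydrogen, C10 carries a hydroxy group, C8 carries one hydrogen, and the fifth ring atom is a nitrogen with one hydrogen of its own, bonded to both N1 and C8. You now know where the hydrogens sit: on the imino nitrogen, the hydroxy oxygen, C8, the ring nitrogen and the methyl group.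

Now follow the change. N1-C8 forms. N1 and C8 are both bonded to the ring nitrogen, and the new bond N1-C8 closes a three-membered ring of N1, C8 and that nitrogen. The new bond also closes a four-membered ring of N1, C9, C10 and C8, and the two rings share it. In the product, C10-C8 drops to a single bond, and N1-C9 drops to a single bond. What is there at the end that was not there at the start? Two fused rings in place of one, and two formal charges: N1, now bonded to the methyl carbon, C9, C8 and the ring nitrogen, is drawn with a plus, and C10 is drawn with a minus. C9 keeps its imino group and C10 keeps its hydroxy group. Every hydrogen stays on the atom that held it at the start. The calculation follows the path from the starting ring to the fused pair through one saddle point. All barriers here stand at ωB97M-V/def2-TZVP on geometries from B3LYP-D3(BJ)/def2-SVP in the gas phase; each barrier is counted from the minimum at the reactant end of the path. Zero-point and thermal terms come from a frequency calculation at B3LYP-D3(BJ)/def2-SVP, at 298.15 K. From electronic energy to free energy, the first reaction's barrier in kcal/mol reads 97.6 (electronic energy), 95.0 (zero-point energy added), 95.0 (enthalpy), 95.0 (free energy, harmonic, 1 atm), 95.0 (free energy, low modes after Grimme, 1 M).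

Now turn to the second reaction, where an open chain goes in. Four carbons make up the chain: a methylene end, then C3 with its hydrogen H3, then C11 with an amino group, then C5 with a hydroxy group and one hydrogen. Read along the chain and you meet two carbon-carbon double bonds, one from the methylene end to C3 and one from C11 to C5, joined by the single bond between C3 and C11. The hydrogens sit on the methylene end, on C3, on the amino nitrogen, on C5 and on the hydroxy oxygen.

Here two bonds form and one breaks. C3-H3 breaks, and C11-H3 forms: H3 moves from C3 to its neighbour C11. C5-C3 forms, which closes a three-membered ring of C3, C5 and C11. C11-C5 drops to a single bond. The methylene end keeps its double bond to C3, now outside the ring. In the product, C11 holds the amino group and the former H3, C5 holds the hydroxy group and its hydrogen, and C3 holds no hydrogen at all. Again a saddle point stands between the open chain and the ring, and there the reacting atoms form a ring of four atoms. The barrier of the second reaction, kind by kind, in kcal/mol: 93.8 (electronic energy), 89.7 (with zero-point energy), 89.6 (enthalpy), 89.7 (free energy, harmonic, 1 atm), 89.7 (free energy, low modes after Grimme, 1 M). A move of the standard state from 1 atm to 1 M changes neither free-energy barrier: one species goes in and one saddle point comes out in each reaction. What is left of the last step once the standard state is set aside, 0.0 in the first reaction and 0.0 kcal/mol in the second, is the low modes' treatment after Grimme.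

Hold the two products next to each other. Each ends with a three-membered ring that its reactant lacks; in the first reaction that ring holds two nitrogens and one carbon, in the second reaction three carbons. The first reaction starts from a ring and ends with two fused rings, while the second starts from an open chain and ends with one ring. The first product is drawn with a plus and a minus on its atoms, and the second product is drawn neutral throughout. Each reaction keeps its hydroxy group on the carbon that bore it, and each keeps its nitrogen groups too: an imino group and two ring nitrogens in the first, an amino group in the second. Read along the changing bonds of both drawings: one or more of the bonds that form or break in the second reaction end at a hydrogen atom, in the first reaction none does; both start from one molecule and end as one; the two are paired because their electronic barriers lie within 5.0 kcal/mol, their heavy atoms within three, they share no molecule and are not of one class. The first reaction's barrier is the higher in both: by 3.8 kcal/mol in electronic energy and by 5.3 kcal/mol in free energy (low modes after Grimme, 1 M), a gap wider by 1.5 kcal/mol. Step by step, the first reaction's barrier less the second's changes by +1.5 with zero-point energy, by +0.1 on the way to enthalpy, by -0.1 on the way to free energy and by 0.0 kcal/mol in the last step; a plus raises the first reaction's barrier against the second's. The largest of the four parts is that of zero-point energy; in 74 of every 100 pairs of this kind (a hydrogen at the changing bonds in one reaction alone; both from one molecule to one) chosen as this one is, computed alike, in which one step leads at all, the same step leads. Zero-point energy shifts the second reaction's barrier by -4.1 and the first reaction's by -2.6 kcal/mol; the lower of the two steps is the second reaction's. Look again at the chain of the second reaction: C3-H3 breaks there, on the carbon that stands between the methylene end and C11. As drawn, the first reaction starts with seven bonds to hydrogen, the second with seven. The first reaction has seven modes above 2,500 cm-1 in the reactant and seven at the saddle point; the second has seven and six; in both the first count equals the number of bonds to hydrogen atoms; in the second reaction one bond to hydrogen breaks, C3-H3, and one such mode is missing at the saddle point; in the first reaction none breaks and none is missing. The modes above 2,500 cm-1 move the first reaction's barrier by -0.4 and the second's by -4.8 kcal/mol: the second reaction's part is the lower; all other modes together move the first's by -2.2 and the second's by +0.7 kcal/mol. The zero-point step is the lower where a hydrogen is among the atoms whose bonds form or break, as in 79 of 100 pairs of this kind; here every pair of the kind is counted, whichever step leads, and only the two zero-point steps are compared. In the second reaction one stretch of a bond to hydrogen, a mode above 2,500 cm-1, is there in the reactant and not at the saddle point: that of the bond that breaks; its zero-point energy comes off the barrier; all other modes together close again 2.9 kcal/mol of the gap of 4.4 kcal/mol that the modes above 2,500 cm-1 put between the two zero-point steps.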